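`CCC[C@H:4]1[CH2:3][C@H:8]2[CH:10]=[CH:2][C@@H:9]1[CH:11]=[CH:1]2>>CCC[CH:4]=[CH2:3].[cH:8]1[cH:10][cH:2][cH:9][cH:11][cH:1]1`

`O=C(C(F)(F)F)[C@@H:4]1[CH2:3][C@@H:8]2[CH:10]=[CH:2][C@H:9]1[CH:11]=[CH:1]2>>O=C(C(F)(F)F)[CH:4]=[CH2:3].[cH:8]1[cH:10][cH:2][cH:9][cH:11][cH:1]1`

Each of the two reactions drawn here, read from left to right, is a retro-Diels-Alder loss of an alkene from a bicyclooctadiene to an arene.

The single change between the two structures is the group on C4: a propyl group in the propyl member, a trifluoroacetyl group in the trifluoroacetyl member. In the propyl member, a chain of three carbons is attached to C4 through a methylene end. In the trifluoroacetyl member, a carbonyl carbon bearing a trifluoromethyl group is bonded directly to C4. The rest of each reactant is one frame with two bridgehead carbons, C8 and C9. Three bridges join them: the saturated bridge of C3 and C4, and the bridges C10-C2 and C11-C1, each drawn as a double bond. In both reactions two bonds break, C8-C3 and C9-C4. The group therefore sits on an atom that gives up a bond to C9, and C3, the methylene carbon beside it, gives up its bond to C8. C4-C3 rises to a double bond. The six carbons C8, C10, C2, C9, C11 and C1 end as the ring of benzene, a product of both reactions. The other product keeps the group on C4: a five-carbon terminal alkene from the propyl member, a vinyl ketone bearing the trifluoromethyl group from the trifluoroacetyl member.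

The level B3LYP-D3(BJ)/def2-SVP and the gas phase apply to every barrier here; a gap is called only where it is larger than 1.0 kcal/mol; both kinds of energy are computed on one set of geometries, optimised at B3LYP-D3(BJ)/def2-SVP, with the harmonic frequencies from there; the zero of both barriers is the reactant at its lowest located minimum; the free energies are for 298.15 K, each molecule taken as an ideal gas at 1 atm. The barriers in electronic energy are 28.2 kcal/mol for the propyl member and 18.2 kcal/mol for the trifluoroacetyl member: the trifluoroacetyl member has the lower barrier, by 10.0 kcal/mol. In free energy, the propyl member has a barrier of 25.1 kcal/mol and the trifluoroacetyl member one of 16.0 kcal/mol, a gap of 9.1 kcal/mol with the trifluoroacetyl member as the lower. Going from electronic energy to free energy, the barrier of the propyl member moves by -3.1 kcal/mol, that of the trifluoroacetyl member by -2.2 kcal/mol: the gap (the trifluoroacetyl member's barrier less the propyl member's) goes from -10.0 kcal/mol to -9.1 kcal/mol and so moves by 0.9 kcal/mol. For the 130 pairs counted in this class, which 110 reactions make up, the sizes of the moves have these medians: 2.9 kcal/mol for a barrier, 0.2 kcal/mol for a gap; for eight of ten gaps the move is 0.6 kcal/mol or less; of the 61 pairs with a called gap in electronic energy the order is the same in free energy for 60, the other way round for none and too close to call for 1; the class's count takes in this pair too. When a further pair of the class is taken up, take the gap in electronic energy as the estimate of the gap in free energy, usually to within 0.6 kcal/mol; the barriers themselves move at least twice as far: 2.9 kcal/mol in the median against 0.2 kcal/mol; these numbers are on the change of the kind of energy alone, not on how true the harmonic treatment is. This pair's own move of the gap, 0.9 kcal/mol, lies beyond the 0.6 kcal/mol that covers eight cases of ten; the trifluoroacetyl member has the lower barrier in electronic energy and in free energy alike: the order holds.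

How often such an estimate holds was counted on some computed cases of the class; for further cases it may hold less often.

On the same geometries the more reliable ωB97M-V/def2-TZVP gives electronic barriers of 35.1 kcal/mol for the propyl member and 26.8 kcal/mol for the trifluoroacetyl member.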